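Notes to self on the cycloaddition of `[N-:9]=[N+:4]=[CH:3]c1ccccc1` and `[CH:1]1=[CH:8]C1`. The reacting atoms close a ring of five at the transition state: C3, N4 and N9 from the diazo compound, C1 and C8 from cyclopropene. With labels the whole thing is `c1ccc([CH:3]=[N+:4]=[N-:9])cc1.C1[CH:8]=[CH:1]1>>c1ccc([C@@H:3]2[N:4]=[N:9][C@H:1]3C[C@@H:8]23)cc1`.

What the drawings say. In `c1ccc([CH:3]=[N+:4]=[N-:9])cc1` the carbon C3 carries the phenyl group and one hydrogen, N4 is drawn with a positive formal charge and the terminal N9 with a negative one. In `C1[CH:8]=[CH:1]1` the atoms C8 and C1 are the two ends of the double bond, bridged by one methylene carbon. In the product `c1ccc([C@@H:3]2[N:4]=[N:9][C@H:1]3C[C@@H:8]23)cc1` the formal charges are gone. Two bonds form: C3-C8 is a new bond, and N9-C1 is a new bond. C3-N4 drops to a single bond, and C8-C1 drops to a single bond. The product keeps the three-membered ring, now sharing the C8 and C1 edge with the new ring that holds both nitrogens.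

Questions to carry along the path. Where does the transition state lie within the stretch in which the bonds change? How high is the climb? How far apart do the atoms of the two new bonds stand near the top, and where do they end up? Does the path run in one stage or in several?

Conventions before any number: by bond order is meant the Wiberg bond order in the IAO basis, by charge the IAO charge. For energies, unless something else is named, an energy here is an electronic energy at B3LYP-D3(BJ)/def2-SVP in the gas phase, and a barrier is counted from the complex of the two partners.

Start on the reactant side of the top, and look at the two gaps between the partners, carbon to carbon and nitrogen to carbon. In the calculation, 26% into the stretch of the path in which the bonds change, the electronic energy at B3LYP-D3(BJ)/def2-SVP in the gas phase stands at 10.8 kcal/mol above the complex of the two partners; C3-C8 is 2.33 Å long (bond order 0.23), N9-C1 is 2.39 Å long (0.20).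

Next question is where the saddle point itself sits. Computed along the same path, the transition state comes at 29% of the stretch of the path in which the bonds change. Also, judged by how far the bond changes have come, the transition state is early.

Now the height. The climb comes out as an 11.1 kcal/mol barrier in electronic energy above the complex of the two partners at B3LYP-D3(BJ)/def2-SVP in the gas phase. A single point on the same geometry yields a 13.2 kcal/mol barrier in electronic energy above the complex of the two partners at ωB97M-V/def2-TZVP//B3LYP-D3(BJ)/def2-SVP in the gas phase.

On the way the two new bonds change, there are two markers to note. For the carbon-carbon one, C3-C8 is half changed at 44% of the stretch of the path in which the bonds change. For the nitrogen-carbon one, N9-C1 is half changed at 50% of that stretch. As for the form of the profile, the path has a single stage.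

Last thing to look at is the product end, where the five-membered ring is closed; check the same two distances and the energy there. At this end, 100% into the stretch of the path in which the bonds change, the electronic energy at B3LYP-D3(BJ)/def2-SVP in the gas phase stands at 44.5 kcal/mol below the complex of the two partners; C3-C8 is 1.56 Å long (bond order 0.96), N9-C1 is 1.59 Å long (0.94).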